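What happens to this lactone, bond by bond, and what do I allow for on its barrier?

Let us read the groups at the reacting atoms off the drawing, `N#CC/C=[C:7]1/[CH2:1][C:3](=O)[O:8]1>>N#CCC=[C:7]=[O:8].O=[C:3]=[CH2:1]`.

The step drawn here, read from left to right, is a [2+2] cycloreversion of a 4-alkylidene beta-lactone to two ketenes.

The step has one reactant and two products. The reactant is a lactone whose ring holds four atoms, in the sequence C1, C3, O8, C7. C1 is a methylene carbon: it bears two hydrogens and stands between C3 and C7. C3 is the carbonyl carbon of the lactone. It carries an oxygen outside the ring by a double bond, and its single bond to the ring oxygen O8 completes the ester group. O8 is joined by single bonds to C3 and to C7. C7 carries no hydrogen. Outside the ring it holds a carbon-carbon double bond to a carbon with one hydrogen, and that carbon bears a methylene group which ends in the cyano group.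

Two bonds of the ring break, C1-C7 and C3-O8, and they stand opposite each other in the ring. The other two ring bonds are C1-C3 and O8-C7, and each rises to a double bond. Between atoms that were apart in the reactant, no bond forms. What is new in the products is two ketene units. In `N#CCC=[C:7]=[O:8]`, C7 now bears a double bond to O8 and keeps its double bond to the carbon of the side chain, with the cyano group at the end of that chain. In `[CH2:1]=[C:3]=O`, C3 now bears a double bond to C1 and keeps its carbonyl oxygen, and C1 keeps its two hydrogens.

The geometries come from B3LYP-D3(BJ)/def2-SVP; the barriers, electronic energies in the gas phase, count from the reactant at its lowest located minimum. From B3LYP-D3(BJ)/def2-SVP to B3LYP-D3(BJ)/def2-TZVP this step's barrier goes from 46.0 kcal/mol to 41.1 kcal/mol: by -4.9 kcal/mol. Of its class 42 steps are computed alike: for them that move has a median of -4.1 kcal/mol, and eight of ten lie between -4.5 kcal/mol and -3.4 kcal/mol: this step lies under the lower end of that span. Add the class's median to a barrier at B3LYP-D3(BJ)/def2-SVP: in eight of ten or more of these steps the sum lay within 0.7 kcal/mol of the barrier at B3LYP-D3(BJ)/def2-TZVP; on a next step of the class allow for as much. For this step the sum did not come within the allowance: 41.9 kcal/mol, 0.8 kcal/mol from its barrier at B3LYP-D3(BJ)/def2-TZVP; with nothing added the two barriers lie 4.9 kcal/mol apart; this step is itself among the 42 steps counted.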